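You asked how the end ring of this structure spins, and we can read it together: `c1(cc(C)c2c(n(c(n2)CCC)Cc2c3c[cH:9][n:2](-[c:4]4[cH:6]ccc[c:7]4[C:1](O)=O)[c:10]3[cH:8]cc2)c1)-c1ccccn1`. Start at the propyl chain, which sits on the carbon between the nitrogens of a benzimidazole. Move along that fused system and you pass a methyl group on its benzene ring, then a pyridine ring attached through the carbon beside the pyridine nitrogen. A methylene bridge leaves a benzimidazole nitrogen and lands on the benzene ring of an indole. The indole nitrogen, N2, carries a benzene ring through C4, and that ring holds a carboxylic acid on C7, with C1 as the acid carbon. The source of the energies and geometries is OrbMol v2 (a neural network potential). Your question concerns N2-C4, while the rest of the molecule simply rides along. The step is a rotation around the bond linking two aromatic rings, through the flat form. Next to the axis, C7 bears an acyl carbon, C6 bears a hydrogen, C10 belongs to a fused ring and C9 bears a hydrogen. Now the drawing leaves some questions open. Which atoms meet as the rings pass each other? How far does the twist travel? Do N2-C4 and the angle at C4 give way during the turn? How tall is the barrier, and where does the end sit against the start? Take the meeting atoms and the shape first. In the flat form C10 lines up with C6, and C9 with C7. The twist about N2-C4 is about 65° before the turn, 3° in the transition state and about 60° after the turn. The torsion C10-N2-C4-C7 is -178° in the transition state. Where C10 passes C6, H8···H6 closes to 1.71 Å in the transition structure. On the edge where C9 faces C7, the closest contact at the saddle point is H9···C1 at 2.15 Å. The angle N2-C4-C7 moves from 121° through 123° in the transition structure to 122°, and N2-C4 is 1.42 Å at all three points. The potential imitates ωB97M-V with def2-TZVPD. With the shape in hand, turn to the energies along this same path. Barriers count from the starting form, in gas-phase electronic energy. The end ring faces a climb of 16.2 kcal/mol to the saddle point. The path began from one initial conformer. The end lies 2.0 kcal/mol above the start, and the ring then faces a barrier of 14.2 kcal/mol for the way back. A second flat form, C10 beside C7, was left out.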